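I start with the ring of reacting atoms at the saddle point, and I read it off the step as drawn: `CO[C:6]1=[CH:1][CH:5]=[CH:8]C1.c1coc(C[CH:3]=[O:4])n1>>CO[C@:6]12C[C@H:8]([CH:5]=[CH:1]1)[O:4][C@@H:3]2Cc1ncco1`. At the saddle point that ring has six atoms: C6, C1, C5, C8, O4 and C3. The transition state is endo.

Now the left side, atom by atom. `CO[C:6]1=[CH:1][CH:5]=[CH:8]C1` is a five-membered carbon ring with a methoxy group on C6. C6 carries a double bond to C1, and C5 carries a double bond to C8. One methylene carbon closes the ring between C8 and C6. `[O:4]=[CH:3]Cc1ncco1` is an aldehyde: C3 is double-bonded to O4, and a methylene carbon links C3 to a five-membered ring holding oxygen and nitrogen.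

The step drawn here, read from left to right, is a hetero-Diels-Alder reaction of a diene with a heterodienophile.

Two bonds form: C6-C3 and C8-O4. C1-C5 rises to a double bond. C6-C1 drops to a single bond. C5-C8 drops to a single bond. C3-O4 drops to a single bond. In the product, `CO[C@@:6]12[CH:1]=[CH:5][C@@H:8](C1)[O:4][C@@H:3]2Cc1ncco1`, C6 carries the methoxy group, C3, C1 and the methylene carbon. C8 carries O4, C5 and that same methylene carbon.

The saddle point and the minima on both sides were optimised at B3LYP-D3(BJ)/def2-SVP. Each other level is a single point on these geometries: B3LYP/6-31G(d) and M06-2X/6-311+G(d,p). So I have three questions. How high is this barrier at each level? How far apart do the levels put it? And what is the reaction energy at each? Here the level is B3LYP-D3(BJ)/def2-SVP in the gas phase, energies are told in electronic energy and a barrier is measured from the separated molecules, save where something else is named.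

I take the shifts now, one level at a time. From B3LYP-D3(BJ)/def2-SVP to B3LYP/6-31G(d)//B3LYP-D3(BJ)/def2-SVP the barrier, counted from the separated molecules, rises by 9.7 kcal/mol; both barriers are in electronic energy in the gas phase. I note that and move to the remaining level. From B3LYP-D3(BJ)/def2-SVP to M06-2X/6-311+G(d,p)//B3LYP-D3(BJ)/def2-SVP the barrier, counted from the separated molecules, rises by 3.3 kcal/mol; both barriers are in electronic energy in the gas phase.

Now the barriers themselves, in the same order of levels, with the geometry's own level at the head of the list. The calculation gives the step a 15.4 kcal/mol barrier at B3LYP-D3(BJ)/def2-SVP in the gas phase, in electronic energy, above the separated molecules. Next comes a 25.1 kcal/mol barrier at B3LYP/6-31G(d)//B3LYP-D3(BJ)/def2-SVP in the gas phase, in electronic energy, above the separated molecules. The last entry is an 18.7 kcal/mol barrier at M06-2X/6-311+G(d,p)//B3LYP-D3(BJ)/def2-SVP in the gas phase, in electronic energy, above the separated molecules.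

Now the two ends of the path, reactants on one side and product on the other. The calculation puts the step at a reaction energy of -8.8 kcal/mol at B3LYP-D3(BJ)/def2-SVP in the gas phase, in electronic energy, between the separate, relaxed molecules of the two sides. Next comes a reaction energy of 0.3 kcal/mol at B3LYP/6-31G(d)//B3LYP-D3(BJ)/def2-SVP in the gas phase, in electronic energy, between the separate, relaxed molecules of the two sides. The last entry is a reaction energy of -11.6 kcal/mol at M06-2X/6-311+G(d,p)//B3LYP-D3(BJ)/def2-SVP in the gas phase, in electronic energy, between the separate, relaxed molecules of the two sides.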